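Two cyano groups and a fluorophenyl ring are what catch my eye in this drawing: `Fc1cccc([C:6]#[N+:5][O-:9])c1.N#C[C:2]#[C:4]C#N>>N#C[c:2]1[c:6](-c2cccc(F)c2)[n:5][o:9][c:4]1C#N`. Take the left-hand partner. C6 carries the aryl ring, with the fluorine meta to the point of attachment, and C6 is joined by a triple bond to N5. N5 bears a formal plus charge, and O9, bonded to N5, bears a formal minus charge. So the chain C6, N5, O9 has an aryl group on one end and a bare oxygen on the other. Now the right-hand partner. C2 and C4 are the two carbons of the triple bond, and each bears one cyano group, so the two ends of that molecule look alike as drawn.

The step drawn here, read from left to right, is a 1,3-dipolar cycloaddition of a nitrile oxide to an alkyne.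

Two bonds form: C6-C2 and O9-C4. The product is drawn with a five-membered ring. In that ring the aryl group stays on C6, the cyano groups stay on C2 and C4, and N5 and O9 remain bonded to each other.

A chemist with this drawing in hand has a few plain matters to settle, and the calculation can speak to them. What follows is electronic energy at B3LYP-D3(BJ)/def2-SVP in the gas phase, with each barrier counted from the complex of the two partners, wherever nothing else is named. Charges are IAO charges and bond orders are Wiberg bond orders in the IAO basis.

The atoms to watch are C6 and C2 at one new bond, O9 and C4 at the other. At 25% of the stretch of the path in which the bonds change, the electronic energy at B3LYP-D3(BJ)/def2-SVP in the gas phase is 14.2 kcal/mol above the complex of the two partners, with C6-C2 at 2.32 Å (bond order 0.19), O9-C4 at 2.23 Å (0.19).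

How high is the pass between the two ends of the path? The calculation gives a barrier of 14.6 kcal/mol at B3LYP-D3(BJ)/def2-SVP in the gas phase, in electronic energy, above the complex of the two partners. Beside that barrier stands a barrier of 15.0 kcal/mol at ωB97M-V/def2-TZVP//B3LYP-D3(BJ)/def2-SVP in the gas phase, in electronic energy, above the complex of the two partners.

Where on the path does the transition state lie, and does it count as early or late? 31% of the stretch of the path in which the bonds change lies before the transition state. Early or late is judged here by the bond orders: on average the two forming bonds have come 21% of their way at the transition state (early under 40%, late over 60%), which makes it early; the place on the way, in per cent of the stretch, is a second measure. Along the path the bonds change in one stage.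

The same four atoms, C6, C2, O9 and C4, are the ones to read once more. At 98% of the stretch of the path in which the bonds change, the electronic energy at B3LYP-D3(BJ)/def2-SVP in the gas phase is 48.9 kcal/mol below the complex of the two partners, with C6-C2 at 1.52 Å (bond order 1.12), O9-C4 at 1.44 Å (1.05). From the point at 98% of that stretch the energy has 18.9 kcal/mol yet to fall to the minimum at the product end of the path. The computed step has a -67.8 kcal/mol reaction energy at B3LYP-D3(BJ)/def2-SVP in the gas phase, in electronic energy, between the minima at the two ends of the path. B3LYP-D3(BJ)/def2-SVP puts this step's reaction energy too high: on the same geometries ωB97M-V/def2-TZVP gives -78.1 kcal/mol.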